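`c1c(S(=O)(=O)[NH:5][c:9]2ccc[n:1][c:8]2-[c:2]2[c:7](c(OC)cc[cH:3]2)O[CH3:6])ccc(c1)OC`

A: The part that moves is the single bond C8-C2, which joins a pyridine ring to a benzene ring carrying adjacent methoxy groups: `c1c(S(=O)(=O)[NH:5][c:9]2ccc[n:1][c:8]2-[c:2]2[c:7](c(OC)cc[cH:3]2)O[CH3:6])ccc(c1)OC`.

B: The motion is a biaryl-type turn through the plane. Next to the axis, N1 is bare, C9 bears a nitrogen substituent, C3 bears a hydrogen and C7 bears a methoxy group.

A: Which groups pass each other?

B: At the top C9 faces C3 and N1 faces C7.

A: Where do the figures come from?

B: Both energies and geometries were obtained with OrbMol v2, a neural network potential. First, though, here is the forecast made from the drawing alone.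

A: The forecaster began with the flanking groups, noting the sulfonamide nitrogen on C9 and the methoxy group on C7, which its neighbour pushed out of the ring plane. The rings were pictured as strongly turned at the start, relieving the contact between ortho groups while keeping some conjugation. The forecaster also thought that H5 leaned toward the methoxy oxygen or onto the benzene face, and that this weak attraction opened the twist a little beyond that of a bare biaryl. On the way through the plane, the sulfonamide nitrogen pressing against H3 was judged a real but manageable clash, eased by splayed bonds and by the sulfonamide turning aside. The methoxy oxygen meeting N1 was taken as lone-pair repulsion, softened by the methoxy group rotating away. The lost attraction involving H5 was weighed against regained conjugation. This route escaped the far worse pairing of sulfonamide against methoxy, and the forecaster settled on a moderate barrier.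

B: Now the calculation. The potential approximates ωB97M-V in def2-TZVPD.

A: How does the axis turn?

B: At the outset the twist about C8-C2 is about 65°, at the top 3°, at the finish about 80°. The guess of 55° for the twist at the start was about 10° too narrow. The dihedral angle C9-C8-C2-C7 is -178° at the top. C8-C2 goes from 1.49 Å through 1.51 Å at the top to 1.49 Å. The angle N1-C8-C2 is 117° at the outset, 115° at the top and 118° at the finish.

A: What happens at the contacts?

B: Where C9 passes C3, the nearest approach is H5···H3 at 1.81 Å. At the top, where N1 meets C7, N1···H6 is down to 2.57 Å.

A: And the energy?

B: Counting starts at the first minimum, in gas-phase electronic energy. The turn crosses a saddle point 15.7 kcal/mol above the start. One starting conformer lies behind the barrier. On the barrier the forecaster said 10.0 kcal/mol, which is 5.7 kcal/mol too low.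

A: What about the finish?

B: The second minimum sits 1.5 kcal/mol above the first, and the path from there crosses a barrier of 14.2 kcal/mol for the way back. The passage with C9 facing C7 was not computed.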